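`C[C:2](=O)[CH:9](C)C.O[OH:6]`

C9-H6 and C2-O6 have to be made and O6-H6 and C9-C2 have to be broken: what is the barrier of this step in two kinds of calculation, where does it stand among its like, and what allowance does a next step of its class take? The reaction as drawn is `C[C:2](=O)[CH:9](C)C.O[OH:6]>>C[CH2:9]C.C[C:2](=O)[O:6]O`. A carbon-hydrogen bond forms, a carbon-oxygen bond forms, a carbon-carbon bond breaks and a hydrogen-oxygen bond breaks: this step and the other members of its class, steps that start from two molecules, taken from a public data set and computed anew, share this pattern of bonds. The sorting looks at the changing bonds and at which of them share an atom, at nothing beyond in the molecules; the members hold up to 10 non-hydrogen atoms. The answer starts from the two molecules. The first is methyl isopropyl ketone, whose carbonyl carbon C2 bears the doubly bonded oxygen, a methyl group and C9; C9 is a methine carbon with two methyl groups and one hydrogen. The second is hydrogen peroxide, in which O6 bears H6 and a hydroxyl group. The ketone is cut between its carbonyl carbon and its methine carbon, and the peroxide gives up H6: C9 takes H6 and C2 takes O6. At the saddle point the reacting atoms C2, C9, H6 and O6 form a ring of four atoms. The new bond at C9 gives propane, with two hydrogens on C9. The new bond at C2 gives peroxyacetic acid, in which O6 links the carbonyl carbon C2 to the hydroxyl group. Counted from the separated molecules: electronic energies, gas phase, geometries from B3LYP-D3(BJ)/def2-SVP throughout. Between M06-2X/def2-TZVP and ωB97M-V/def2-TZVP this step's barrier moves by -0.6 kcal/mol: from 64.2 kcal/mol to 63.6 kcal/mol. The 69 steps of its class computed alike show -0.3 kcal/mol in the median for that change, eight of ten between -1.3 kcal/mol and +0.2 kcal/mol: this step lies inside that span. In the median the class hardly moves, by -0.3 kcal/mol: what matters is the allowance; the barrier at ωB97M-V/def2-TZVP of a next step computed alike is estimated by its barrier at M06-2X/def2-TZVP with the class's median added, give or take 1.0 kcal/mol: it held in eight of ten or more of these steps. This step's own barriers, 64.2 kcal/mol at M06-2X/def2-TZVP and 63.6 kcal/mol at ωB97M-V/def2-TZVP, differ by 0.6 kcal/mol; with the median added the sum reads 63.9 kcal/mol and misses by 0.3 kcal/mol: within the allowance. The 69 steps counted include this step.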